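Which bonds have to be made and which broken in `CC(=O)[CH:9]=[N+:5]=[N-:1].COC[CH:8]=[S:2]>>COC[C@@H:8]1[N:1]=[N:5][C@@H:9](C(C)=O)[S:2]1`?

As drawn, from left to right, this step is a 1,3-dipolar cycloaddition of a diazo compound to a thiocarbonyl group.

Two bonds have to be made: C9-S2 and N1-C8. What gives way is two double bonds: C9-N5 drops to a single bond, and S2-C8 drops to a single bond.

Now look at each partner. The diazo ketone `CC(=O)[CH:9]=[N+:5]=[N-:1]` has a chain of C9, N5 and N1, with a formal positive charge on N5 and a formal negative charge on the terminal N1. C9 carries one hydrogen and an acetyl group. The thioaldehyde `COC[CH:8]=[S:2]` has C8 doubly bonded to S2, and C8 carries one hydrogen and a methoxymethyl group.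

In the product, `COC[C@@H:8]1[N:1]=[N:5][C@@H:9](C(C)=O)[S:2]1`, the atoms C8, S2, C9, N5 and N1 form a ring. The formal charges on N5 and N1 are absent from this structure. C8 and C9 are both stereocentres there, each drawn with its own configuration.

As its zero a barrier has the separated molecules; one level serves throughout, B3LYP-D3(BJ)/def2-SVP, and the energies are electronic; the geometries are those optimised in the gas phase, and a solvent model enters by single-point energies on them. In the gas phase this step's barrier is 3.0 kcal/mol; in a conductor-like polarizable continuum model of acetonitrile it is 4.2 kcal/mol: a change of +1.2 kcal/mol. Across the 46 steps counted in this class, the barrier shifts by a median of +1.8 kcal/mol, in eight of ten steps by +0.8 kcal/mol to +2.6 kcal/mol; this step belongs to those counted and lies within that span. If a further step of this class is in question, the class's rule gives that step's barrier in the conductor-like model of acetonitrile as the one in the gas phase plus 1.8 kcal/mol, plus or minus 1.0 kcal/mol, the span's greatest distance from the median; that margin is on the change of medium alone; at 1.0 kcal/mol the margin is over half of the median's 1.8 kcal/mol: the rule says which way the barrier shifts rather than how far. With this step's own numbers the rule reads 3.0 kcal/mol plus 1.8 kcal/mol, or 4.8 kcal/mol; in the conductor-like model of acetonitrile the calculation finds 4.2 kcal/mol, a distance of 0.6 kcal/mol, inside the margin; with nothing added the gap would be 1.2 kcal/mol.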